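`CC(C)O[C:2]1=[CH:5][C@H:6]2O[C@@H:8]1[CH:4]=[CH:1]2`

As drawn, the isopropoxy group sits on C2, one end of the double bond between C2 and C5. C2 is joined to the bridgehead C8, and C5 to the bridgehead C6. A single oxygen bridges C6 and C8, and a second double bond joins C1 and C4. The reaction reads `CC(C)O[C:2]1=[CH:5][C@H:6]2O[C@@H:8]1[CH:4]=[CH:1]2>>CC(C)O[c:2]1[cH:5][cH:6]o[cH:8]1.[CH:1]#[CH:4]`.

As drawn, from left to right, this step is a retro-Diels-Alder loss of an alkyne from a 7-oxanorbornadiene to a furan.

Two bonds break, C6-C1 and C8-C4. C1 and C4 leave as acetylene, and the oxygen, C2, C5, C6 and C8 remain as the furan ring.

The forecaster reasoned that the bicyclic skeleton should make the reactant prone to open. It expected the new furan ring to help as well. Against that, it judged that acetylene would be a poor product to form and that two bonds would have to stretch at once. The forecaster guessed the barrier from this balance. For the reaction energy, the forecaster reasoned that opening the bicycle and forming the furan ring should help, but that acetylene would be a high-energy fragment. It expected the reverse addition of a furan to an alkyne to be mildly exothermic, so the step as drawn should be mildly uphill. It expected the isopropoxy group on the furan to pull the products down somewhat.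

The level is ωB97M-V/def2-TZVP//B3LYP-D3(BJ)/def2-SVP in the gas phase and the energies are given in electronic energy, unless something else is named; a barrier is counted from the reactant at its lowest located minimum. For the saddle point of this step, the calculation gives a barrier of 44.0 kcal/mol in electronic energy above the reactant at its lowest located minimum at ωB97M-V/def2-TZVP//B3LYP-D3(BJ)/def2-SVP in the gas phase. The blind forecast of 30.0 kcal/mol for the barrier in electronic energy above the reactant at its lowest located minimum at ωB97M-V/def2-TZVP//B3LYP-D3(BJ)/def2-SVP in the gas phase lies 14.0 kcal/mol under the calculated value.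

That figure is the starting point for the other kinds of energy. With zero-point energy included, the same saddle point shows a barrier of 40.7 kcal/mol in electronic energy with zero-point energy above the reactant at its lowest located minimum at ωB97M-V/def2-TZVP//B3LYP-D3(BJ)/def2-SVP in the gas phase. The enthalpy scale has a barrier of 41.3 kcal/mol in enthalpy above the reactant at its lowest located minimum at ωB97M-V/def2-TZVP//B3LYP-D3(BJ)/def2-SVP in the gas phase. The free energy of activation is the difference in Gibbs free energy between the saddle point and the reactant, taken at a stated temperature and standard state. The harmonic treatment of the vibrations yields a barrier of 40.1 kcal/mol in free energy (harmonic, 1 atm) above the reactant at its lowest located minimum at ωB97M-V/def2-TZVP//B3LYP-D3(BJ)/def2-SVP in the gas phase. Passing to the molar standard state yields a barrier of 40.1 kcal/mol in free energy (harmonic, 1 M) above the reactant at its lowest located minimum at ωB97M-V/def2-TZVP//B3LYP-D3(BJ)/def2-SVP in the gas phase. The other treatment of the low modes gives a barrier of 40.2 kcal/mol in free energy (low modes after Grimme, 1 atm) above the reactant at its lowest located minimum at ωB97M-V/def2-TZVP//B3LYP-D3(BJ)/def2-SVP in the gas phase. At the molar standard state, the same treatment gives a barrier of 40.2 kcal/mol in free energy (low modes after Grimme, 1 M) above the reactant at its lowest located minimum at ωB97M-V/def2-TZVP//B3LYP-D3(BJ)/def2-SVP in the gas phase.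

The geometries can also stay fixed while the method of the energy changes. On the geometries optimised at B3LYP-D3(BJ)/def2-SVP, the saddle point's and those of the minima on both sides, the barrier in electronic energy above the reactant at its lowest located minimum in the gas phase comes to 38.8 kcal/mol at B3LYP-D3(BJ)/def2-SVP, 40.7 kcal/mol at B3LYP-D3(BJ)/6-31G(d), 44.7 kcal/mol at PBE0-D3(BJ)/def2-SVP, 44.5 kcal/mol at ωB97X-D/def2-TZVP and 44.0 kcal/mol at ωB97M-V/def2-TZVP. Taken one at a time, set against B3LYP-D3(BJ)/def2-SVP, B3LYP-D3(BJ)/6-31G(d)//B3LYP-D3(BJ)/def2-SVP raises the barrier, counted from the reactant at its lowest located minimum, by 1.9 kcal/mol, both in electronic energy in the gas phase. Next, set against B3LYP-D3(BJ)/def2-SVP, PBE0-D3(BJ)/def2-SVP//B3LYP-D3(BJ)/def2-SVP raises the barrier, counted from the reactant at its lowest located minimum, by 5.9 kcal/mol, both in electronic energy in the gas phase. Finally, set against B3LYP-D3(BJ)/def2-SVP, ωB97X-D/def2-TZVP//B3LYP-D3(BJ)/def2-SVP raises the barrier, counted from the reactant at its lowest located minimum, by 5.7 kcal/mol, both in electronic energy in the gas phase.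

The step leads to the furan and acetylene. The path closes with a reaction energy in electronic energy between the minima at the two ends of the path at B3LYP-D3(BJ)/def2-SVP in the gas phase that comes to 13.9 kcal/mol. The same two ends show a reaction energy in electronic energy between the minima at the two ends of the path at ωB97M-V/def2-TZVP//B3LYP-D3(BJ)/def2-SVP in the gas phase that comes to 18.0 kcal/mol. The step also carries a reaction energy in electronic energy between the separate, relaxed molecules of the two sides at ωB97M-V/def2-TZVP//B3LYP-D3(BJ)/def2-SVP in the gas phase that comes to 20.4 kcal/mol. The blind forecast of 8.0 kcal/mol for the reaction energy in electronic energy between the separate, relaxed molecules of the two sides at ωB97M-V/def2-TZVP//B3LYP-D3(BJ)/def2-SVP in the gas phase lies 12.4 kcal/mol under the calculated value.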